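`N=[C:7]=[CH2:2].[H]/N=[CH:8]\[NH2:1]`

Both reactions pair `[CH2:2]=[C:7]=N` with a partner whose carbon C8 bears an imine nitrogen and the amino nitrogen N1. The third substituent on C8 is a hydrogen in `[H]/N=[CH:8]\[NH2:1]` and a cyano group in `[H]/N=[C:8](\[NH2:1])C#N`. Across the step, C2-C8 forms, C7-N1 forms and C8-N1 breaks, through a ring of four atoms at the transition state, while C2-C7 drops to a single bond. In both products N1 stands on C7, and the methylene carbon C2 links C7 to C8, which keeps its imine nitrogen and its third substituent. The change therefore sits directly on C8, an atom that gains one bond and loses another.

The forecaster reasoned that the cyano group would make C8 markedly more electron poor. With hydrogen on C8, the loss of N1 should be driven mostly by the push from C2. With the cyano group, the incoming C2 should be welcomed at C8. The forecaster mistakenly held that negative character on the departing fragment should spread over the cyano group and the imine nitrogen, which in fact stay on C8 and do not depart with N1. A cost was expected as well: N1 should be a slightly poorer nucleophile toward C7. The forecaster judged the attack on C8 and the loss of N1 to be the limiting event. The forecaster concluded that the cyano member would have the lower barrier, with the gain trimmed but not cancelled.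

What follows is electronic energy at ωB97M-V/def2-TZVP on geometries from B3LYP-D3(BJ)/def2-SVP in the gas phase wherever nothing else is named, with each barrier counted from the complex of the two partners. On the ranking of the two members, the blind forecast that the cyano member would have the lower barrier does not hold: the barrier in electronic energy above the complex of the two partners at ωB97M-V/def2-TZVP//B3LYP-D3(BJ)/def2-SVP in the gas phase for the hydrogen member, 54.4 kcal/mol, is lower than that for the cyano member, 58.3 kcal/mol. The blind forecast of 4.0 kcal/mol for the gap by which the cyano member would lie below the other, both barriers taken in electronic energy above the complex of the two partners at ωB97M-V/def2-TZVP//B3LYP-D3(BJ)/def2-SVP in the gas phase, came out 7.9 kcal/mol too large. In the calculation, the barrier in electronic energy above the complex of the two partners at ωB97M-V/def2-TZVP//B3LYP-D3(BJ)/def2-SVP in the gas phase of the cyano member lies 3.9 kcal/mol above that of the hydrogen member.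

Bond orders are Wiberg bond orders in the IAO basis and charges are IAO charges, at B3LYP-D3(BJ)/def2-SVP. The bonds at the substituted carbon come up next: C8 is where N1 departs and C2 arrives. N1-C8 and C2-C8 are about equally far along at the transition state of the hydrogen member. Then comes C7-N1, the bond that forms between N1 and C7. At the transition state of the hydrogen member, C7-N1 is further along than C2-C8, and at the transition state of the hydrogen member, C7-N1 is further along than N1-C8. At the transition state of the cyano member, C7-N1 is further along than C8-N1. The transition state is central in both members. Beyond the individual bonds, the two members are about the same in the mean share of their change in bond order that the three forming and breaking bonds have made, the charge on N1, the charge on C7, the charge on C2 and the synchronicity, all at the transition state. The atom that bears the change is C8: the charge on C8 at the transition state of the hydrogen member, 0.12 e, is more negative than that at the transition state of the cyano member, 0.21 e. Where the step ends, the reaction energy in electronic energy between the minima at the two ends of the path at ωB97M-V/def2-TZVP//B3LYP-D3(BJ)/def2-SVP in the gas phase for the hydrogen member, -26.5 kcal/mol, is lower than that for the cyano member, -23.9 kcal/mol. The calculation also gives a barrier for the hydrogen member of 52.6 kcal/mol in electronic energy above the complex of the two partners at B3LYP-D3(BJ)/def2-SVP in the gas phase. Beside it stands a barrier for the cyano member of 55.8 kcal/mol in electronic energy above the complex of the two partners at B3LYP-D3(BJ)/def2-SVP in the gas phase.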